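`F[Si:3](F)(F)[CH2:9]/[CH:4]=[CH:8]/Br`

Two bonds define this step: Si3-C8 forms and Si3-C9 breaks. The reaction as drawn is `F[Si:3](F)(F)[CH2:9]/[CH:4]=[CH:8]/Br>>F[Si:3](F)(F)[C@H:8](Br)[CH:4]=[CH2:9]`. As drawn, from left to right, this step is a 1,3-silyl shift of an allylsilane.

In the reactant, Si3 carries three fluorine atoms and is bonded to the methylene carbon C9. C9 is joined to C4, C4 is joined by a double bond to C8, and C8 bears the bromine atom. In the product, Si3 stands on C8, which then carries the bromine atom, Si3, C4 and one hydrogen, while C9 has become a terminal methylene group. The silicon atom thus moves from one end of a three-carbon chain to the other. The double bond moves as well: C9-C4 rises to a double bond and C4-C8 drops to a single bond. C4 stands in the middle of the chain and is bonded to neither silicon nor bromine on either side. The three silicon-fluorine bonds and the carbon-bromine bond appear on both sides of the drawing. Neither side holds a ring, no atom bears a formal charge, and both sides contain the same atoms. What the drawing leaves open is the energy of this move and the place of its transition state along the path.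

Here the level is B3LYP-D3(BJ)/def2-SVP in the gas phase, energies are told in electronic energy and a barrier is measured from the minimum at the reactant end of the path, save where something else is named. Bond orders are Wiberg bond orders in the IAO basis.

Along the path, the two bonds to look at are Si3-C8 and Si3-C9. At 1% of the stretch of the path in which the bonds change, the electronic energy at B3LYP-D3(BJ)/def2-SVP in the gas phase is 24.3 kcal/mol above the minimum at the reactant end of the path, with Si3-C8 at 2.72 Å (bond order 0.06), Si3-C9 at 1.87 Å (0.78).

Where does the transition state lie? The transition state comes at 50% of the stretch of the path in which the bonds change. How high does it stand? The calculation gives a barrier of 50.0 kcal/mol in electronic energy above the minimum at the reactant end of the path at B3LYP-D3(BJ)/def2-SVP in the gas phase. Beside it stands a barrier of 49.5 kcal/mol in electronic energy above the minimum at the reactant end of the path at ωB97M-V/def2-TZVP//B3LYP-D3(BJ)/def2-SVP in the gas phase.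

How do Si3-C8 and Si3-C9 stand at that point? At 50% of the stretch of the path in which the bonds change, the electronic energy at B3LYP-D3(BJ)/def2-SVP in the gas phase is 50.0 kcal/mol above the minimum at the reactant end of the path, with Si3-C8 at 2.17 Å (bond order 0.35), Si3-C9 at 2.19 Å (0.33). Is the transition state early, central or late? Early or late is judged here by the bond orders: on average the two forming and breaking bonds have come 52% of their way at the transition state (early under 40%, late over 60%), which makes it central; the place on the way, in per cent of the stretch, is a second measure. The path runs in one stage.

The atoms to look at once more are Si3, C8 and C9. At 100% of the stretch of the path in which the bonds change, the electronic energy at B3LYP-D3(BJ)/def2-SVP in the gas phase is 25.7 kcal/mol above the minimum at the reactant end of the path, with Si3-C8 at 1.89 Å (bond order 0.77), Si3-C9 at 2.76 Å (0.06). At 100% of that stretch the path is not yet at its end: the energy there lies 23.1 kcal/mol above the minimum at the product end of the path. The calculation finds a reaction energy of 2.6 kcal/mol in electronic energy between the minima at the two ends of the path at B3LYP-D3(BJ)/def2-SVP in the gas phase.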